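A: Start with what hangs on the ring of `O=Cc1ccc(-[c:7]2[n:6][s:3][c:2](=O)[o:5]2)cc1`. It has five atoms: C7, N6, S3, C2 and O5. C7 carries a benzene ring with an aldehyde group para to it, and C7 is bonded to N6 and O5. C2 carries an exocyclic carbonyl oxygen and sits between S3 and O5.

B: And which bonds have to go?

A: Two bonds break: C7-O5 and S3-C2. C2 and O5 leave with the carbonyl oxygen as `O=[C:2]=[O:5]`, and the remainder is `O=Cc1ccc([C:7]#[N+:6][S-:3])cc1`. That fragment is drawn with a triple bond between C7 and N6, a positive charge on N6 and a negative charge on S3. C2-O5 gains double-bond character. The aldehyde and the benzene ring are drawn the same on both sides of the arrow.

B: From the drawing alone, which of the two would give way sooner?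

A: The forecaster reasoned that S3-C2 would be the softer bond, long and polarisable. It thought C7-O5 would hold more tightly as a shorter carbon-oxygen bond. The forecaster expected S3-C2 to stretch first, with C7-O5 following.

B: Would that mean an intermediate between them?

A: The forecaster pictured both bonds breaking on one path through a single transition state.

B: And where would that transition state sit?

A: The forecaster inferred that the fragments would gain their stabilisation only once both bonds were stretched. It concluded that the transition state should sit midway between reactant and product.

B: What about the height of the climb?

A: The forecaster judged that the ring should decompose only on heating, and it expected a barrier to suit.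

B: Then let us walk the path. What are the conventions for the numbers?

A: Energies are given in electronic energy at B3LYP-D3(BJ)/def2-SVP in the gas phase, unless something else is named, and a barrier is counted from the minimum at the reactant end of the path. Bond orders are Wiberg bond orders in the IAO basis.

B: Which distances do we watch at the start of the stretch?

A: The two ring bonds that must break. 2% into the stretch of the path in which the bonds change, the electronic energy at B3LYP-D3(BJ)/def2-SVP in the gas phase stands at 5.8 kcal/mol above the minimum at the reactant end of the path; C7-O5 is 1.45 Å long (bond order 0.97), S3-C2 is 1.86 Å long (0.97).

B: Now the top of the climb. How high is it?

A: The calculation gives a barrier of 34.4 kcal/mol in electronic energy above the minimum at the reactant end of the path at B3LYP-D3(BJ)/def2-SVP in the gas phase. Right beside it stands a barrier of 42.5 kcal/mol in electronic energy above the minimum at the reactant end of the path at ωB97M-V/def2-TZVP//B3LYP-D3(BJ)/def2-SVP in the gas phase. The blind forecast of 33.0 kcal/mol for the barrier in electronic energy above the minimum at the reactant end of the path at B3LYP-D3(BJ)/def2-SVP in the gas phase was 1.4 kcal/mol too low, which counts as a hit.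

B: Where on the path does the top lie?

A: The transition state comes at 49% of the stretch of the path in which the bonds change. The blind forecast that the transition state would be central does not hold: judged by how far the bond changes have come, the transition state is late.

B: Do the two ring bonds change together or one after the other?

A: Take each bond on its own. C7-O5 is half changed at 34% of the stretch of the path in which the bonds change, and S3-C2 is half changed at 48% of that stretch. At the transition state, S3-C2 is less advanced than C7-O5. The blind forecast that S3-C2 would change before C7-O5 along the path has the numbers leaning against it: they put C7-O5 ahead, though not by enough on every measure for a firm call.

B: And the shape of the whole path?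

A: The forecast that the path would run in one stage holds: the path runs in one stage.

B: What do the two ring bonds look like at the product end of the stretch?

A: Look at the same two distances once more, now between the departing fragments. 97% into the stretch of the path in which the bonds change, the electronic energy at B3LYP-D3(BJ)/def2-SVP in the gas phase stands at 20.4 kcal/mol above the minimum at the reactant end of the path; C7-O5 is 2.45 Å long (bond order 0.02), S3-C2 is 2.70 Å long (0.11).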